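On seeing `CC(=O)CC=O` drawn beside `C=C1C[C@H](O)O1`, the forecaster thought of an intramolecular ene-type transfer. The forecaster pictured the ketone with its methyl group as one partner and the aldehyde as the other. Let us put the whole labelled reaction on the board: `C([CH:9]=[O:8])[C:1](=[O:5])[CH3:4]>>C1[C@H:9]([OH:8])[O:5][C:1]1=[CH2:4]`.

What do the drawings alone tell us? C4-H4 breaks, and the hydrogen goes to the aldehyde oxygen, where O8-H4 forms. O5-C9 forms as well, and that closes a ring of four atoms. C4-C1 rises to a double bond, C1-O5 drops to a single bond, and C9-O8 drops to a single bond. The reacting atoms H4, C4, C1, O5, C9 and O8 make up a ring of six atoms at the transition state.

Now we follow the forecaster's reasoning toward its guesses. The forecaster reasoned that trading a ketone double bond for a carbon-carbon double bond and a small ring should cost energy. It reasoned that the product should therefore sit above the reactant, and that the saddle point should then look like the product. The forecaster argued that the methyl hydrogen would be costly to move with no base at hand. It thought that neither oxygen would ease that cost, so the barrier was expected to be high. For the geometry, the forecaster expected the breaking bond to hydrogen to be stretched at the saddle point. It expected the ring-closing bond to trail the hydrogen transfer, and that this contact would still be long.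

We turn to the calculation and begin with geometry. For the saddle point the calculation gives O8-H4 at 1.06 Å and O5-C9 at 2.21 Å and C4-H4 at 1.92 Å at the transition state. For scale, the calculation gives C4-H4 at 1.10 Å at the reactant end of the path, and the two new bonds finish with O8-H4 at 0.97 Å at the product end of the path and O5-C9 at 1.46 Å.

How far has each bond come? A word on terms: by bond order is meant the Wiberg bond order in the IAO basis, by charge the IAO charge, at B3LYP-D3(BJ)/def2-SVP. By that count the calculation gives a bond order of 0.16 for C4-H4 at the transition state and a bond order of 0.65 for O8-H4. For the ring closure, O5-C9 has covered 31% of the way to its product bond order. As for the sequence, along the path C4-H4 and O8-H4 change together, and along the path O5-C9 lags behind C4-H4. On the form of the path, the path runs in one stage. The hydrogen in flight carries, by the calculation, 0.33 e on H4 at the transition state, against 0.17 e on H4 at the reactant end of the path.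

Now we need energies, and the convention comes along: the level is ωB97M-V/def2-TZVP//B3LYP-D3(BJ)/def2-SVP in the gas phase and the energies are given in electronic energy, unless something else is named; a barrier is counted from the minimum at the reactant end of the path. The calculation gives a reaction energy of 21.4 kcal/mol in electronic energy between the minima at the two ends of the path at ωB97M-V/def2-TZVP//B3LYP-D3(BJ)/def2-SVP in the gas phase. For the climb itself we compare three functionals: on this one geometry the barrier in electronic energy above the minimum at the reactant end of the path in the gas phase comes to 62.0 kcal/mol at B3LYP-D3(BJ)/def2-SVP, 62.7 kcal/mol at M06-2X/def2-TZVP and 62.1 kcal/mol at ωB97M-V/def2-TZVP.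

That leaves us to go through the guesses one at a time. On the height of the climb, the blind forecast of 42.0 kcal/mol for the barrier in electronic energy above the minimum at the reactant end of the path at ωB97M-V/def2-TZVP//B3LYP-D3(BJ)/def2-SVP in the gas phase came out 20.1 kcal/mol too low. On the hydrogen's old bond, the blind forecast of 1.35 Å for C4-H4 at the transition state came out 0.57 Å too short. On the ring-closing contact, the forecast of 1.90 Å for O5-C9 came out 0.31 Å too short. On where the saddle point sits along the path, the blind forecast that the transition state would be late holds: this is a late transition state.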